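How far along its path does the saddle point of this step lie, `C[C:1](C)=[S+:6][O-:7].FC(F)(F)[C:2]#[CH:9]>>C[C:1]1(C)[S:6][O:7][C:2](C(F)(F)F)=[CH:9]1`, and where does that stand among steps of its kind?

Let us take the bonds that have to be made and broken. Two bonds form: C1-C9 and O7-C2. C1-S6 drops to a single bond. C9-C2 goes from a triple bond to a double bond. No bond breaks outright as drawn, and S6 and O7 stay joined from one side of the arrow to the other.

The step drawn here, read from left to right, is a 1,3-dipolar cycloaddition of a sulfine (a thiocarbonyl oxide) to an alkyne.

Now let us go through the structures slowly, atom by atom. The molecule on the left is the sulfine. Its reacting chain runs C1, S6, O7. C1 is doubly bonded to S6, S6 carries the formal positive charge, and O7, at the end of the chain, carries the formal negative charge. Besides S6, C1 bears two methyl groups.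

The partner is a terminal alkyne. C9 carries a hydrogen, and C2 carries the trifluoromethyl group. The two ends of the sulfine chain meet the two ends of the triple bond: C1 joins C9, the carbon with the hydrogen, and O7 joins C2, the carbon with the trifluoromethyl group.

Look next at the product. It is a ring of five atoms, which run C1, S6, O7, C2, C9 around the ring. C1 now has four single bonds: to its two methyl groups, to S6 and to C9. S6 is bonded to C1 and O7, and O7 links S6 to C2. Neither S6 nor O7 carries a formal charge in the product. C2 and C9 share the double bond of the ring, with the trifluoromethyl group still on C2 and the hydrogen still on C9.

Between these two ends lies the saddle point, where the reacting atoms form a ring of five atoms. The calculation followed the path from there down to both ends. How far have C1-C9 and O7-C2 come at that point, and where does that place this step among its like?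

Energies are electronic, at B3LYP-D3(BJ)/def2-SVP in the gas phase, counted from the complex of the two partners; how far a bond has come means the share made of its change in Wiberg bond order between the path's two ends. The step has a barrier of 17.5 kcal/mol and a reaction energy of -58.0 kcal/mol. The saddle point in numbers: C1-C9 2.25 Å (bond order 0.32) and O7-C2 2.10 Å (bond order 0.30). There the two forming bonds have come 30% of their way on the mean; in its class, 405 steps computed alike, the median is 30% and eight of ten lie between 28% and 31%: this step lies at that median. These steps split at their median reaction energy, -57.5 kcal/mol: the more downhill half has its saddle points at a median of 29%, the other half at 30%: within a point of each other: in this class the two halves do not part; this step is of the more downhill half. Three classes, computed alike and ordered by their median reaction energies, each with that median and, behind it, the median of how far the bonds have come at its saddle points: this step's own class, 405 steps: -57.5 kcal/mol, 30%; 53 steps of the kind a [2+2] cycloaddition of a ketene with an alkene to a cyclobutanone: -28.4 kcal/mol, 41%; 54 steps of the kind an ester pyrolysis (syn elimination of an acid from a carboxylic or carbonic ester): +9.6 kcal/mol, 53%. Eight of ten or more of the steps of this step's class keep within 2 points of its median; allow for as much on a next step of the class. Oxidised sulfur needs a larger basis than def2-SVP. For steps of this kind the more reliable ωB97M-V/def2-TZVP puts the reaction energy about 8 kcal/mol higher than B3LYP-D3(BJ)/def2-SVP does, which would make it about -50 kcal/mol for this step. ωB97M-V/def2-TZVP also gives this step a barrier of 24.4 kcal/mol. At ωB97M-V/def2-TZVP the median reaction energy for this step's class would be about -50 kcal/mol in place of -57.5 kcal/mol.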